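`C1COC([C:3](/[CH:6]=[CH:4]/COC[CH:2]=[CH2:8])=[CH2:7])O1`

Notes to self on this one. Read the drawn reactant first. C3 carries the cyclic acetal, a five-membered ring with two oxygens, and it also carries the terminal methylene C7. C3 is joined to C6, and C6 is double-bonded to C4. C4 bears a methylene, then an ether oxygen, then a second methylene leading to C2, and C2 is double-bonded to the terminal methylene C8. The reaction as drawn: `C1COC([C:3](/[CH:6]=[CH:4]/COC[CH:2]=[CH2:8])=[CH2:7])O1>>C1COC([C:3]2=[CH:6][C@H:4]3COC[C@@H:2]3[CH2:8][CH2:7]2)O1`.

As drawn, from left to right, this step is an intramolecular Diels-Alder reaction.

Compare the two sides. C4-C2 forms and C7-C8 forms, so two bonds form. C6-C3 rises to a double bond. C4-C6 drops to a single bond, C3-C7 drops to a single bond, and C2-C8 drops to a single bond. In the drawn product a six-membered all-carbon ring shares a bond with a five-membered ring that holds the ether oxygen.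

From the structures one would expect neither partner to be strongly activated. The forecaster reasoned that the acetal on C3 would be a mild donor at best. It expected both new bonds to form in one transition state with no intermediate, so the path would run in one stage. The forecaster judged that the short tether should hold the partners close, and it reasoned that the trans arrangement would cost energy at the transition state. It concluded that the barrier would be that of a thermally demanding cycloaddition. The forecaster argued that the tether would pull C4 and C2 toward each other, so C4-C2 should change before C7-C8. The transition state should lie roughly midway along the path.

Conventions for everything below: energies are given in electronic energy at B3LYP-D3(BJ)/def2-SVP in the gas phase, unless something else is named, and a barrier is counted from the minimum at the reactant end of the path. Also, bond orders are Wiberg bond orders in the IAO basis.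

Now the path, starting from the reactant end. The two bonds to watch are C4-C2 and C7-C8. 24% into the stretch of the path in which the bonds change, the electronic energy at B3LYP-D3(BJ)/def2-SVP in the gas phase stands at 13.4 kcal/mol above the minimum at the reactant end of the path; C4-C2 is 2.43 Å long (bond order 0.12), C7-C8 is 2.58 Å long (0.12).

Where does the transition state lie? The transition state comes at 46% of the stretch of the path in which the bonds change. The blind forecast that the transition state would be central does not hold: judged by how far the bond changes have come, the transition state is early.

How high is it? The calculation gives a 17.8 kcal/mol barrier in electronic energy above the minimum at the reactant end of the path at B3LYP-D3(BJ)/def2-SVP in the gas phase. Beside it stands a 22.7 kcal/mol barrier in electronic energy above the minimum at the reactant end of the path at ωB97M-V/def2-TZVP//B3LYP-D3(BJ)/def2-SVP in the gas phase. On the height, the blind forecast of 26.0 kcal/mol for the barrier in electronic energy above the minimum at the reactant end of the path at B3LYP-D3(BJ)/def2-SVP in the gas phase lies 8.2 kcal/mol over the calculated value.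

Do C4-C2 and C7-C8 change one after the other? The blind forecast that C4-C2 would change before C7-C8 along the path does not hold: along the path C7-C8 and C4-C2 change together. C7-C8 and C4-C2 are about equally far along at the transition state. C4-C2 reaches half of its change at 56% of the stretch of the path in which the bonds change, and C7-C8 reaches half of its change at 55% of that stretch.

How many stages does the path have? The blind forecast that the path would run in one stage holds: the path has a single stage.

Then C4-C2 and C7-C8 again: 74% into the stretch of the path in which the bonds change, the electronic energy at B3LYP-D3(BJ)/def2-SVP in the gas phase stands at 3.1 kcal/mol above the minimum at the reactant end of the path; C4-C2 is 1.90 Å long (bond order 0.73), C7-C8 is 1.98 Å long (0.79). At 74% of that stretch the path is not yet at its end: the energy there lies 42.6 kcal/mol above the minimum at the product end of the path. The step has a reaction energy in electronic energy between the minima at the two ends of the path at B3LYP-D3(BJ)/def2-SVP in the gas phase that comes to -39.5 kcal/mol.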